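The bonds to be made and broken in `C[C:9](C)=[O+:8][O-:3].COC(=O)c1ccc([SH:7])cc1>>COC(=O)c1ccc([S:7][C:9](C)(C)[O:8][OH:3])cc1` are C9-S7, O3-H7 and S7-H7. The step drawn here, read from left to right, is an addition of the S-H bond of a single thiol molecule across a carbonyl oxide, computed in the gas phase.

Two molecules stand on the left side. One is the carbonyl oxide `C[C:9](C)=[O+:8][O-:3]`, with the formal positive charge on O8, the formal negative charge on O3, and C9-O8 drawn as a double bond. Two methyl groups sit at C9. The other is the thiol `COC(=O)c1ccc([SH:7])cc1`, an aromatic six-membered ring that carries S7 on one ring carbon and a methyl ester group on the ring carbon para to it. H7 sits on S7.

One molecule stands on the right side, `COC(=O)c1ccc([S:7][C:9](C)(C)[O:8][OH:3])cc1`, a sulfide that also carries a hydroperoxy group. Two bonds are new there and one is gone. C9-S7 forms, and this bond joins the sulfur of the thiol to the carbon of the carbonyl oxide. O3-H7 forms, and the terminal oxygen of the carbonyl oxide becomes the hydroxyl end of the hydroperoxy group. S7-H7 breaks, and the sulfur ends up as a bridge between the ring and C9. C9-O8 drops to a single bond, and the drawing of the product has no formal charge on O8 or O3. C9 has four single bonds on the right side, where the two methyl groups, S7 and O8 all meet at one saturated carbon.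

A reaction energy here is the product side's energy less the reactant side's, taken between the separate, relaxed molecules of the two sides; a single level serves throughout, B3LYP-D3(BJ)/def2-SVP in the gas phase, for geometries and harmonic frequencies too; throughout this class two molecules become one; each species counts as an ideal gas at 1 atm, 298.15 K; what is called the entropy term is minus the temperature times the change of entropy: plus where entropy is lost, minus where it is gained. A correction of +17.0 kcal/mol leads from this step's reaction energy of -41.4 kcal/mol in electronic energy to -24.4 kcal/mol in free energy. The entropy term alone comes to +13.1 kcal/mol: the product is one molecule where two moved and turned freely, and that motion is now vibration; zero-point energy and thermal enthalpy make up the other +3.9 kcal/mol of the correction. For the 30,148 computed steps of whatever class in which two molecules become one, the largest with 28 non-hydrogen atoms, the median of the corrections is +18.1 kcal/mol and four in five fall between +16.0 kcal/mol and +19.8 kcal/mol; without a class to go by, the rule by the count of molecules gives the estimate: the electronic reaction energy plus 18.1 kcal/mol, with a margin of 2.1 kcal/mol. The margin is too narrow for some kinds of joining, though, whose correction is only about 15 kcal/mol. Taken by itself, this class has 92 counted steps with a median correction of +17.8 kcal/mol, and +17.0 kcal/mol to +19.1 kcal/mol holds four in five; this step's own correction lies at the lower end of that range. To estimate the reaction energy in free energy of a further step of this class, add 17.8 kcal/mol to its electronic reaction energy and allow a margin of 1.3 kcal/mol, that range's farthest reach from its median, which covers at least four in five of the counted steps; the margins told here describe the correction's spread, not the reaction energy's accuracy. On this step the rule by the count of molecules gives -23.3 kcal/mol against -24.4 kcal/mol computed: 1.1 kcal/mol apart, inside the count's margin of 2.1 kcal/mol. The class's rule, worked likewise: -41.4 kcal/mol plus 17.8 kcal/mol gives -23.6 kcal/mol, and that lies 0.8 kcal/mol from the computed -24.4 kcal/mol, inside the class's margin of 1.3 kcal/mol; on this step the class's rule is the closer of the two.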